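Notes to self on `C=CCOC(=C)OC`, labelled `CO[C:3]([O:2][CH2:8][CH:1]=[CH2:7])=[CH2:5]`. Read the drawing before anything else. C3 carries three things: a methoxy group, the oxygen O2, and a double bond to the terminal methylene C5. O2 is tied on its other side to the methylene C8, and C8 sits next to the vinyl unit made of C1 and the terminal methylene C7. So there are two double bonds in the molecule, linked through the chain C3, O2, C8.

The product is `CO[C:3](=[O:2])[CH2:5][CH2:7][CH:1]=[CH2:8]`, a methyl ester with a terminal alkene at the other end of the chain. Comparing the two drawings bond by bond: C5-C7 forms, and O2-C8 breaks. Around them the multiple bonds move over. C3-O2 rises to a double bond and becomes the carbonyl of the ester group. C8-C1 rises to a double bond and is the new terminal alkene. C5-C3 drops to a single bond, and C1-C7 drops to a single bond. The methoxy group on C3 is a spectator in the bookkeeping; it is bonded the same way on both sides.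

At the saddle point the reacting atoms C5, C3, O2, C8, C1 and C7 form a ring of six atoms, and its shape is a chair. The saddle point and the minima on both sides were optimised at B3LYP-D3(BJ)/def2-SVP; every other level here is a single point on those geometries.

Questions I want answered for later use. How high is the barrier at the geometry's own level? What does each other level give for the same step? What is the reaction energy at each level? By how much does each level differ from the geometry's own?

Convention for the energies: what follows is electronic energy at B3LYP-D3(BJ)/def2-SVP in the gas phase wherever nothing else is named, with each barrier counted from the reactant at its lowest located minimum.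

Barriers, all four levels side by side: the barrier in electronic energy above the reactant at its lowest located minimum in the gas phase, always with the saddle point and the minima on both sides as optimised at B3LYP-D3(BJ)/def2-SVP, comes to 20.0 kcal/mol at B3LYP-D3(BJ)/def2-SVP, 26.6 kcal/mol at M06-2X/def2-SVP, 25.3 kcal/mol at M06-2X/def2-TZVP and 25.9 kcal/mol at ωB97M-V/def2-SVP.

Reaction energies next, in the same order of levels. The geometry's own level yields a reaction energy of -36.5 kcal/mol in electronic energy between the separate, relaxed molecules of the two sides at B3LYP-D3(BJ)/def2-SVP in the gas phase. Then comes a reaction energy of -35.3 kcal/mol in electronic energy between the separate, relaxed molecules of the two sides at M06-2X/def2-SVP//B3LYP-D3(BJ)/def2-SVP in the gas phase. With the other basis set the calculation finds a reaction energy of -34.4 kcal/mol in electronic energy between the separate, relaxed molecules of the two sides at M06-2X/def2-TZVP//B3LYP-D3(BJ)/def2-SVP in the gas phase. The remaining entry is a reaction energy of -37.6 kcal/mol in electronic energy between the separate, relaxed molecules of the two sides at ωB97M-V/def2-SVP//B3LYP-D3(BJ)/def2-SVP in the gas phase.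

Now the shifts of the barrier against the geometry's own level. In electronic energy in the gas phase, the change from B3LYP-D3(BJ)/def2-SVP to M06-2X/def2-SVP//B3LYP-D3(BJ)/def2-SVP raises the barrier, counted from the reactant at its lowest located minimum, by 6.6 kcal/mol. In electronic energy in the gas phase, the change from B3LYP-D3(BJ)/def2-SVP to M06-2X/def2-TZVP//B3LYP-D3(BJ)/def2-SVP raises the barrier, counted from the reactant at its lowest located minimum, by 5.3 kcal/mol. In electronic energy in the gas phase, the change from B3LYP-D3(BJ)/def2-SVP to ωB97M-V/def2-SVP//B3LYP-D3(BJ)/def2-SVP raises the barrier, counted from the reactant at its lowest located minimum, by 5.9 kcal/mol.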